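Put yourself beside a forecaster who had the structures, the bonds that change, the level and the medium, and no number of the calculation at all. No barrier, no length and no charge were in view. Here is the drawing that you and the forecaster both start from: `CN(C)C(=O)[C@@:3](C1CC1)([C:6](=[O:9])[O-:7])[N+:1](=O)[O-]>>CN(C)C(=O)[C:3](C1CC1)=[N+:1]([O-])[O-].[C:6](=[O:9])=[O:7]`. The step drawn here, read from left to right, is a loss of carbon dioxide from a nitroacetate anion.

What can you read off it? C3 carries four groups: the dimethylamide group, the cyclopropyl ring, the carboxylate carbon C6 and the nitro nitrogen N1. C6-C3 breaks, and C6 leaves with O7 and O9 as carbon dioxide. O7-C6 rises to a double bond. On the other side of the break, C3-N1 rises to a double bond, and C3 ends up with three neighbours. N1 then bears two singly bonded oxygens, each with a formal minus charge.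

So how would you reason from here, with nothing but this drawing? The forecaster reasoned that the electron pair left behind on C3 would pass into the nitro group. It thought the barrier would depend on how well that departing pair was stabilised at the transition state. The forecaster argued that the dimethylamide group would act as a second acceptor beside the nitro group, and that the negative charge would spread over both. The cyclopropyl ring should also help C3 become trigonal. The forecaster reasoned that a carboxylate well solvated at the start would lose part of that solvation on the way up, and that this would offset the ease of the step. It expected an early transition state, because strongly stabilised anions should give transition states that look like the reactant. From that balance the forecaster guessed one value for the barrier and one for C6-C3 at the transition state.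

Now to the calculation, and first to its terms. Unless something else is named, barriers are counted from the minimum at the reactant end of the path and given in free energy (low modes after Grimme, 1 atm), in a conductor-like polarizable continuum model of water, at ωB97M-V/def2-TZVP//B3LYP-D3(BJ)/ma-def2-SVP (with p functions on hydrogen); the geometries were optimised in that medium too.

How high is the climb? The calculation gives an 8.2 kcal/mol barrier at ωB97M-V/def2-TZVP//B3LYP-D3(BJ)/ma-def2-SVP (with p functions on hydrogen) in a conductor-like polarizable continuum model of water, in free energy (low modes after Grimme, 1 atm), above the minimum at the reactant end of the path. The blind forecast of 20.5 kcal/mol for the barrier in free energy (low modes after Grimme, 1 atm) above the minimum at the reactant end of the path at ωB97M-V/def2-TZVP//B3LYP-D3(BJ)/ma-def2-SVP (with p functions on hydrogen) in a conductor-like polarizable continuum model of water was 12.3 kcal/mol too high.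

And where does the whole step end? It closes with a reaction energy of -5.5 kcal/mol at ωB97M-V/def2-TZVP//B3LYP-D3(BJ)/ma-def2-SVP (with p functions on hydrogen) in a conductor-like polarizable continuum model of water, in free energy (low modes after Grimme, 1 atm), between the minima at the two ends of the path.

Turn next to the bond that breaks. The optimised structures have a C6-C3 distance of 1.64 Å at the reactant end of the path and a C6-C3 distance of 2.15 Å at the transition state. The forecast of 2.02 Å for C6-C3 was 0.13 Å too short, which counts as a hit.

What do the other bonds do? Charges are IAO charges and bond orders are Wiberg bond orders in the IAO basis, at B3LYP-D3(BJ)/ma-def2-SVP (with p functions on hydrogen). The bond that breaks shows a bond order of 0.31 for C6-C3 at the transition state. The link from C3 to the nitro nitrogen shows a bond order of 1.15 for C3-N1. The two carbon-oxygen bonds of the departing carbon dioxide show a bond order of 1.74 for O7-C6 and a bond order of 1.75 for C6-O9.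

What about the two carbons themselves? On the departing side you find C6 with a charge of 0.53 e at the reactant end of the path and C6 with a charge of 0.60 e at the transition state. On the side that stays you find C3 with a charge of -0.03 e at the reactant end of the path and C3 with a charge of -0.11 e at the transition state.

Does the path pause anywhere? Along the path the bonds change in one stage.

How far has the breaking bond come at the saddle point? C6-C3 has covered 60% of the way to its product bond order at the transition state. The blind forecast that the transition state would be early does not hold: this is a late transition state.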